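Question: how does the three-membered ring of `O/N=[c:7]1\[c-:4][n+:2]1O` open to `ON=C=C=NO`, how high is the barrier, and what does the transition state look like?

The forecaster thought of ring tension on seeing the reactant. As drawn, the ring consists of C7, C4 and N2. C4 bears a formal negative charge, N2 bears a formal positive charge and a hydroxyl group, and C7 carries the exocyclic double bond to the oxime nitrogen. In the step N2-C7 breaks, and the product is an open chain in which C7 and C4 are joined by cumulated double bonds and neither atom bears a formal charge.

The forecaster reasoned that cutting one ring bond would release the tension of the small ring. It reasoned also that the formal charges would vanish on opening, with the lone pair of C4 mistakenly expected to turn into a double bond to N2; that bond is already double in the ring's Kekulé form, and the new double bond goes to C7. The forecaster argued that the hydroxyl group on N2 would support what it took to be developing imine character, and that the oxime group on C7 should be ready to enter the cumulated chain. The forecaster concluded that the product should be the more stable side by a wide margin. From this it inferred that the barrier would be small. The forecaster pictured an early transition state, and it thought that N2-C7 would be stretched only somewhat beyond its starting length, with the ring angles expected to remain mostly intact.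

Now to the calculation, beginning with the geometry. The optimised reactant has N2-C7 measuring 1.36 Å at the reactant end of the path. The saddle point, in which the reacting atoms form a ring of three atoms, is characterised by a single imaginary frequency of 369i cm-1, and it shows N2-C7 measuring 1.67 Å at the transition state. On this distance, the forecast of 1.75 Å for N2-C7 is 0.08 Å longer than the calculated value and counts as a hit.

The next question is what the electrons are doing at that geometry. A word on the quantities used: the charges are IAO charges and the bond orders are of Wiberg's kind, in the IAO basis, at B3LYP-D3(BJ)/def2-SVP. The analysis finds an N2-C7 bond order of 0.56 at the transition state and a C4-C7 bond order of 1.25. The atoms at the two ends of the opening bond can be looked at in turn. C7 goes from a charge of 0.21 e on C7 at the reactant end of the path to a charge of 0.26 e on C7 at the transition state. For its partner the values are a charge of 0.12 e on N2 at the reactant end of the path and a charge of -0.01 e on N2 at the transition state.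

How far along the path does the saddle point lie? Along the whole opening, the path runs in one stage. By the gauge of bond order, N2-C7 has made 50% of its change in bond order at the transition state. The blind forecast that the transition state would be early does not hold: this is a central transition state.

What remains is the energy. The convention comes in one sentence: unless something else is named, an energy here is an electronic energy at ωB97M-V/def2-TZVP on geometries from B3LYP-D3(BJ)/def2-SVP in the gas phase, and a barrier is counted from the minimum at the reactant end of the path. For the opening as a whole the computation yields a reaction energy of -37.8 kcal/mol in electronic energy between the minima at the two ends of the path at ωB97M-V/def2-TZVP//B3LYP-D3(BJ)/def2-SVP in the gas phase. To reach the saddle point the ring has to pass a 12.1 kcal/mol barrier in electronic energy above the minimum at the reactant end of the path at ωB97M-V/def2-TZVP//B3LYP-D3(BJ)/def2-SVP in the gas phase. As for the height of this climb, the blind forecast of 8.0 kcal/mol for the barrier in electronic energy above the minimum at the reactant end of the path at ωB97M-V/def2-TZVP//B3LYP-D3(BJ)/def2-SVP in the gas phase lies 4.1 kcal/mol under the calculated value.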